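The bonds to be made and broken are those of `N#Cc1ccc([C:1](=[CH:7]/[CH:9]=[CH2:6])/[CH:2]=[CH:5]\[CH3:3])cc1>>N#Cc1ccc([C:1](/[CH:7]=[CH:9]\[CH3:6])=[CH:2]/[CH:5]=[CH2:3])cc1`: H3-C6 forms and H3-C3 breaks. As drawn, from left to right, this step is a [1,7]-sigmatropic hydrogen shift. Written without labels, reactant and product are one and the same structure, `C=C/C=C(\C=C/C)c1ccc(C#N)cc1`; the labels alone tell the two apart. The molecule is an open-chain triene with an aryl substituent, and its seven-carbon chain runs C3, C5, C2, C1, C7, C9, C6. C3 is a methyl carbon, which carries H3 and two other hydrogens and is bonded to C5. C5 and C2 each carry one hydrogen and are joined by a double bond. C1 bears no hydrogen: it is bonded to C2, doubly bonded to C7, and attached to a benzene ring whose para position holds a cyano group. C7 and C9 each carry one hydrogen and are joined by a single bond, and C9 is doubly bonded to C6, the methylene end of the chain. Across the double bond C5-C2, C1 and C3 stand cis; across the double bond C1-C7, C2 and C9 stand cis. C3 and C6 are the two ends of the chain, and H3 moves from one end to the other. C3-C5, C2-C1 and C7-C9 each rise to a double bond. C5-C2, C1-C7 and C9-C6 each drop to a single bond. New in the product are the methyl group at C6, which bears the former H3, and the methylene end at C3, while C1 keeps the aryl ring. Gas phase, electronic energies, barriers from the reactant at its lowest located minimum; the geometries come from B3LYP-D3(BJ)/def2-SVP. This step's barrier reads 25.6 kcal/mol at M06-2X/def2-TZVP and 27.3 kcal/mol at ωB97M-V/def2-TZVP, a move by +1.7 kcal/mol. Its class, 151 steps computed alike, has a median of +1.4 kcal/mol for that change, with eight of ten from +1.0 kcal/mol to +1.9 kcal/mol: this step lies inside that span. The barrier at M06-2X/def2-TZVP with the class's median added came within 0.5 kcal/mol of the barrier at ωB97M-V/def2-TZVP in eight of ten or more of these steps: allow for as much on a next step of the class. On this step itself 25.6 kcal/mol with the median added gives 27.0 kcal/mol, 0.3 kcal/mol from the 27.3 kcal/mol at ωB97M-V/def2-TZVP: within that allowance.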